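In `COC[C:7](=[CH2:5])[N-:3][N+:1]#[C:8]C>>COC[C:7]1=[N:3][N:1]=[C:8](C)[CH2:5]1`, C7 carries a methoxymethyl group and the terminal methylene carbon C5, while C8 carries a methyl group and sits in a triple bond to N1. Between these two carbon ends lie N3, with a formal negative charge, and N1, with a formal positive charge. The step drawn here, read from left to right, is a 1,5-electrocyclisation of an N-vinyl nitrile imine. The drawn product is a five-membered ring with two adjacent nitrogen atoms. Read from left to right, C8-C5 forms as the new bond, N3-C7 rises to a double bond, and C7-C5 drops to a single bond, while C8-N1 is drawn triple on the left and double on the right.

One saddle point connects these two structures, and it can be quoted as several different numbers, all of them correct. How high is the barrier in bare electronic energy? How far does that figure move from one kind of energy to the next? And from which point on the path is it counted?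

What follows is electronic energy at ωB97M-V/def2-TZVP on geometries from B3LYP-D3(BJ)/def2-SVP in the gas phase wherever nothing else is named, with each barrier counted from the reactant at its lowest located minimum. On this basis the closure of the C8-C5 bond faces a barrier of 14.2 kcal/mol in electronic energy above the reactant at its lowest located minimum at ωB97M-V/def2-TZVP//B3LYP-D3(BJ)/def2-SVP in the gas phase. Zero-point energy is the first term to enter, and the calculation places the saddle point at a barrier of 13.4 kcal/mol in electronic energy with zero-point energy above the reactant at its lowest located minimum at ωB97M-V/def2-TZVP//B3LYP-D3(BJ)/def2-SVP in the gas phase. Counted as a shift, going from electronic energy to electronic energy with zero-point energy at B3LYP-D3(BJ)/def2-SVP in the gas phase moves the barrier, counted from the reactant at its lowest located minimum, by 0.8 kcal/mol, which counts as about the same. Enthalpy is the next term to consider. Here the saddle point stands at a barrier of 12.8 kcal/mol in enthalpy above the reactant at its lowest located minimum at ωB97M-V/def2-TZVP//B3LYP-D3(BJ)/def2-SVP in the gas phase. Going from electronic energy to enthalpy at B3LYP-D3(BJ)/def2-SVP in the gas phase lowers the barrier, counted from the reactant at its lowest located minimum, by 1.4 kcal/mol.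

Free energy comes next in the sequence, and in its harmonic form the reactant faces a barrier of 14.3 kcal/mol in free energy (harmonic, 1 atm) above the reactant at its lowest located minimum at ωB97M-V/def2-TZVP//B3LYP-D3(BJ)/def2-SVP in the gas phase. The treatment of the low modes is a separate choice within free energy, and the computed value becomes a barrier of 14.1 kcal/mol in free energy (low modes after Grimme, 1 atm) above the reactant at its lowest located minimum at ωB97M-V/def2-TZVP//B3LYP-D3(BJ)/def2-SVP in the gas phase. The standard state of a free energy names the reference condition at which each species is taken, and for a dissolved species that condition is by convention a fixed molar concentration. With the standard state changed, the calculation has a barrier of 14.3 kcal/mol in free energy (harmonic, 1 M) above the reactant at its lowest located minimum at ωB97M-V/def2-TZVP//B3LYP-D3(BJ)/def2-SVP in the gas phase, and beside it a barrier of 14.1 kcal/mol in free energy (low modes after Grimme, 1 M) above the reactant at its lowest located minimum at ωB97M-V/def2-TZVP//B3LYP-D3(BJ)/def2-SVP in the gas phase.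

From where, then, does the count begin? The reactant end of the path is a starting point of its own, and from that minimum the count comes to a barrier of 14.2 kcal/mol in electronic energy above the minimum at the reactant end of the path at ωB97M-V/def2-TZVP//B3LYP-D3(BJ)/def2-SVP in the gas phase.

Where does the step lead? The step ends with a reaction energy of -39.5 kcal/mol in electronic energy between the minima at the two ends of the path at B3LYP-D3(BJ)/def2-SVP in the gas phase. The ring closure shows a reaction energy of -50.7 kcal/mol in electronic energy between the minima at the two ends of the path at ωB97M-V/def2-TZVP//B3LYP-D3(BJ)/def2-SVP in the gas phase.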